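What the forecaster had before it was the pair of drawn structures, the list of bonds that change, and the question. It had no geometry, no energy and no bond order. The reactant `C/[N:5]=[C:4](\C)[C:2](O)=[O:7]` is an open chain in which the imine nitrogen N5 is joined to C4, C4 to the carboxyl carbon C2, and C2 to the carbonyl oxygen O7. N5 and C4 each carry a methyl group, and C2 carries a hydroxyl group. The product `C[n:5]1[o:7][c:2](O)[c:4]1C` is a ring of four atoms. The closing bond is N5-O7, which forms. No bond of the reactant is broken as drawn.

The forecaster reasoned that two double bonds to heteroatoms would be given up in exchange for one carbon-carbon double bond and a weak nitrogen-oxygen single bond. It reasoned that this exchange, in a small ring, should leave the product high above the reactant. The methyl and hydroxyl groups were expected neither to support the product ring nor to assist the closure. From such an energy balance the forecaster inferred a saddle point that should look like the product. It thought that the chain would already have to be closed up before the new bond could take hold. The distance between the two terminal atoms was expected to lie above the final single-bond value and below a mere contact of unbonded atoms. The forecaster assumed that the barrier would combine the intrinsic cost of a four-electron closure with the penalty of the weakly bonded product.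

The geometry comes before the energies. In the calculation the reacting atoms form a ring of four atoms at the saddle point, and the path has a single stage. The optimised saddle point has an N5-O7 distance of 1.84 Å at the transition state. On this length, the forecast of 1.85 Å for N5-O7 was 0.01 Å too long, which counts as a hit. For reference, the closed ring shows an N5-O7 distance of 1.48 Å at the product end of the path.

How far the bonding has shifted at that point is a question for the bond orders; by bond order is meant the Wiberg bond order in the IAO basis, by charge the IAO charge, at B3LYP-D3(BJ)/def2-SVP. The new bond appears with a bond order of 0.63 for N5-O7 at the transition state, beside a bond order of 1.17 for C4-N5. The carbon skeleton shows a bond order of 1.46 for C2-C4, and the former carbonyl group has a bond order of 1.22 for C2-O7. Set against the closed ring, N5-O7 has covered 67% of the way to its product bond order. As to where the saddle point lies along the path, the blind forecast that the transition state would be late holds: this is a late transition state.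

The charges on the two atoms that join can be followed as well. The open chain begins with N5 with a charge of -0.22 e at the reactant end of the path and O7 with a charge of -0.42 e. The saddle point has N5 with a charge of -0.06 e at the transition state and O7 with a charge of -0.39 e.

The energies remain, and a convention is needed for them: energies are given in electronic energy at ωB97M-V/def2-TZVP//B3LYP-D3(BJ)/def2-SVP in the gas phase, unless something else is named, and a barrier is counted from the minimum at the reactant end of the path. Between open chain and ring the computation yields a reaction energy of 69.2 kcal/mol in electronic energy between the minima at the two ends of the path at ωB97M-V/def2-TZVP//B3LYP-D3(BJ)/def2-SVP in the gas phase. The height of the saddle point was evaluated with three functionals on one set of geometries. One of them returns a barrier of 85.5 kcal/mol in electronic energy above the minimum at the reactant end of the path at B3LYP-D3(BJ)/def2-SVP in the gas phase. Another returns a barrier of 89.0 kcal/mol in electronic energy above the minimum at the reactant end of the path at M06-2X/def2-TZVP//B3LYP-D3(BJ)/def2-SVP in the gas phase. The reference functional of this discussion gives a barrier of 86.7 kcal/mol in electronic energy above the minimum at the reactant end of the path at ωB97M-V/def2-TZVP//B3LYP-D3(BJ)/def2-SVP in the gas phase. The blind forecast of 58.0 kcal/mol for the barrier in electronic energy above the minimum at the reactant end of the path at ωB97M-V/def2-TZVP//B3LYP-D3(BJ)/def2-SVP in the gas phase was 28.7 kcal/mol too low.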